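Start with the drawing: `CC[C:7]#[N+:9][N-:2][C:1](C)=[C:3](C)[CH3:4]>>CC/[CH:7]=[N:9]/[N:2]=[C:1](/C)[C:3](C)=[CH2:4]`. On the left, C7 is the carbon of the nitrile imine and carries an ethyl group. C7 is triply bonded to N9, which bears the formal plus charge, and N9 is joined to N2, which bears the formal minus charge. N2 carries the vinyl group through C1. C1 has a methyl group of its own and a double bond to C3. C3 holds two methyl groups, and one of them, C4, carries the hydrogen that moves, here called H4. Counting along the chain from C4 to C7 gives six atoms: C4, C3, C1, N2, N9, C7. So the hydrogen sits on a methyl carbon at one end of that chain, and the carbon that receives it, with its ethyl group, sits at the other end.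

At the hydrogen, the drawing is simple: H4-C7 forms and H4-C4 breaks. Along the chain, C4-C3 rises to a double bond, C3-C1 drops to a single bond and C1-N2 rises to a double bond. On the right, C7 and N9 are joined by a double bond, C4 is a methylene end, and the formal charges are gone.

The step drawn here, read from left to right, is a [1,6] shift of hydrogen from a methyl group, cis to the dipole on the far carbon of the vinyl group, to the nitrile carbon of an N-vinyl nitrile imine, giving an azine. This shift is one of two rival steps of this nitrile imine, and this calculation does not show it to beat the other, ring closure to a 4H-pyrazole.

Now the path itself, with the terms for what comes. Unless something else is named, barriers are counted from the minimum at the reactant end of the path and given in electronic energy, in the gas phase, at B3LYP-D3(BJ)/def2-SVP. The bond orders are of Wiberg's kind, in the IAO basis and the charges are IAO charges.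

Watch H4 between C4 and C7: once 1% of the stretch of the path in which the bonds change lies behind, the electronic energy at B3LYP-D3(BJ)/def2-SVP in the gas phase has come to 8.9 kcal/mol above the minimum at the reactant end of the path; H4-C7 measures 2.01 Å (bond order 0.05), H4-C4 measures 1.11 Å (0.90).

Where does the transition state lie? The transition state comes at 49% of the stretch of the path in which the bonds change.

What does it cost to get there? The climb comes out as a barrier that comes to 19.2 kcal/mol in electronic energy above the minimum at the reactant end of the path at B3LYP-D3(BJ)/def2-SVP in the gas phase. Beside it stands a barrier that comes to 22.3 kcal/mol in electronic energy above the minimum at the reactant end of the path at ωB97M-V/def2-TZVP//B3LYP-D3(BJ)/def2-SVP in the gas phase.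

How far have the bonds at H4 changed at the top? At the transition state the two forming and breaking bonds stand, on average, at 45% of their change in bond order; under 40% counts as early and over 60% as late, so it is central; the per cent of the stretch measures something else, the place on the way.

Look once more at H4-C7 and H4-C4: once 76% of the stretch of the path in which the bonds change lies behind, the electronic energy at B3LYP-D3(BJ)/def2-SVP in the gas phase has come to 8.3 kcal/mol above the minimum at the reactant end of the path; H4-C7 measures 1.12 Å (bond order 0.81), H4-C4 measures 1.79 Å (0.10).

Next, the path goes on beyond the point at 76% of that stretch: the energy there is still 32.4 kcal/mol above the minimum at the product end of the path. The step as a whole has a -24.1 kcal/mol reaction energy in electronic energy between the minima at the two ends of the path at B3LYP-D3(BJ)/def2-SVP in the gas phase.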